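`C/[CH:2]=[CH:3]/[CH:1]=[CH2:8].Clc1ccc(C[CH:5]=[O:9])cc1`

Start with the ring of six atoms in which the bonds change, C2, C3, C1, C8, C5 and O9, here in the reaction as drawn: `C/[CH:2]=[CH:3]/[CH:1]=[CH2:8].Clc1ccc(C[CH:5]=[O:9])cc1>>C[C@H:2]1[CH:3]=[CH:1][CH2:8][C@@H:5](Cc2ccc(Cl)cc2)[O:9]1`. As drawn, from left to right, this step is a hetero-Diels-Alder reaction of a diene with a heterodienophile. Two bonds form, C8-C5 and C2-O9. C5-O9 drops to a single bond. C3-C2 drops to a single bond, C8-C1 drops to a single bond, and C1-C3 rises to a double bond. C2 carries the methyl group and C5 carries the chlorobenzyl group.

How high is the barrier of this step? And one saddle point can carry several numbers, all correct: which one do you mean when you say "the barrier"? You need a convention before any energy: unless something else is named, an energy here is an electronic energy at ωB97M-V/def2-TZVP on geometries from B3LYP-D3(BJ)/def2-SVP in the gas phase and a barrier is counted from the separated molecules. Our starting point is a barrier that comes to 20.0 kcal/mol in electronic energy above the separated molecules at ωB97M-V/def2-TZVP//B3LYP-D3(BJ)/def2-SVP in the gas phase.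

What does zero-point energy do to that figure? You arrive at a barrier that comes to 22.4 kcal/mol in electronic energy with zero-point energy above the separated molecules at ωB97M-V/def2-TZVP//B3LYP-D3(BJ)/def2-SVP in the gas phase. The enthalpy of activation is the enthalpy of the saddle point minus the enthalpy of the separated molecules, with zero-point and thermal terms included. Next on the ladder stands a barrier that comes to 21.3 kcal/mol in enthalpy above the separated molecules at ωB97M-V/def2-TZVP//B3LYP-D3(BJ)/def2-SVP in the gas phase. And free energy? Here you meet a barrier that comes to 36.5 kcal/mol in free energy (harmonic, 1 atm) above the separated molecules at ωB97M-V/def2-TZVP//B3LYP-D3(BJ)/def2-SVP in the gas phase. Change the treatment of the low modes, and you have a barrier that comes to 37.0 kcal/mol in free energy (low modes after Grimme, 1 atm) above the separated molecules at ωB97M-V/def2-TZVP//B3LYP-D3(BJ)/def2-SVP in the gas phase. Now turn to the standard state, where the harmonic treatment gives a barrier that comes to 34.6 kcal/mol in free energy (harmonic, 1 M) above the separated molecules at ωB97M-V/def2-TZVP//B3LYP-D3(BJ)/def2-SVP in the gas phase. The other treatment of the low modes gives a barrier that comes to 35.1 kcal/mol in free energy (low modes after Grimme, 1 M) above the separated molecules at ωB97M-V/def2-TZVP//B3LYP-D3(BJ)/def2-SVP in the gas phase.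

Now keep the geometries and change the method. What do you see? The barrier in electronic energy above the separated molecules in the gas phase, always with the saddle point and the minima on both sides as optimised at B3LYP-D3(BJ)/def2-SVP, comes to 13.9 kcal/mol at B3LYP-D3(BJ)/def2-SVP, 13.0 kcal/mol at B3LYP-D3(BJ)/6-31G(d), 20.5 kcal/mol at M06-2X/def2-TZVP, 12.1 kcal/mol at PBE0-D3(BJ)/def2-SVP and 20.0 kcal/mol at ωB97M-V/def2-TZVP. How do these compare, pair by pair? In the first pair, with B3LYP-D3(BJ)/def2-SVP as the reference, M06-2X/def2-TZVP//B3LYP-D3(BJ)/def2-SVP gives a barrier, counted from the separated molecules, that is 6.6 kcal/mol higher, in electronic energy in the gas phase. In the next pair, with B3LYP-D3(BJ)/def2-SVP as the reference, PBE0-D3(BJ)/def2-SVP//B3LYP-D3(BJ)/def2-SVP gives a barrier, counted from the separated molecules, that is 1.8 kcal/mol lower, in electronic energy in the gas phase. And in the last pair, with B3LYP-D3(BJ)/def2-SVP as the reference, B3LYP-D3(BJ)/6-31G(d)//B3LYP-D3(BJ)/def2-SVP moves the barrier, counted from the separated molecules, by no more than 0.9 kcal/mol, in electronic energy in the gas phase: the two values count as about the same.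

Where does the step lead? The path ends with a reaction energy of -18.4 kcal/mol in electronic energy between the minima at the two ends of the path at B3LYP-D3(BJ)/def2-SVP in the gas phase. The step has a reaction energy of -21.6 kcal/mol in electronic energy between the minima at the two ends of the path at ωB97M-V/def2-TZVP//B3LYP-D3(BJ)/def2-SVP in the gas phase.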